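In `[CH:9]#[N+:3][S-:8].C[N:2]=[CH2:1]>>C[N:2]1[S:8][N:3]=[CH:9][CH2:1]1`, the bonds to be made are C9-C1 and S8-N2, and no bond is drawn as broken outright. C1-N2 drops to a single bond. C9-N3, drawn as a triple bond on the left, is a double bond on the right. The product is a five-membered ring of N2, S8, N3, C9 and C1, and the methyl group stays on N2. As drawn, from left to right, this step is a 1,3-dipolar cycloaddition of a nitrile sulfide to an imine. This way round is computed here as a rival to the other one; whether partners of these two kinds take it in an experiment is not said here.

The saddle point and the minima on both sides were optimised at B3LYP-D3(BJ)/def2-SVP, and every other level in this paragraph is a single point on those geometries. Two questions open the matter. How high does the saddle point lie above the two separated molecules, and what is the energy of the ring relative to them? A third question comes with the other levels: how far do these numbers differ from one level to the next? Energies are given in electronic energy at B3LYP-D3(BJ)/def2-SVP in the gas phase, unless something else is named, and a barrier is counted from the separated molecules. For the step as drawn, the calculation gives a barrier of 10.0 kcal/mol in electronic energy above the separated molecules at B3LYP-D3(BJ)/def2-SVP in the gas phase. The ring stands at a -32.1 kcal/mol reaction energy in electronic energy between the separate, relaxed molecules of the two sides at B3LYP-D3(BJ)/def2-SVP in the gas phase.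

The first single point keeps the basis set of the optimisation and changes the method. This level yields a barrier of 15.7 kcal/mol in electronic energy above the separated molecules at B3LYP/def2-SVP//B3LYP-D3(BJ)/def2-SVP in the gas phase, and the ring comes out with a -26.2 kcal/mol reaction energy in electronic energy between the separate, relaxed molecules of the two sides at B3LYP/def2-SVP//B3LYP-D3(BJ)/def2-SVP in the gas phase. In electronic energy in the gas phase, the change from B3LYP-D3(BJ)/def2-SVP to B3LYP/def2-SVP//B3LYP-D3(BJ)/def2-SVP raises the barrier, counted from the separated molecules, by 5.7 kcal/mol.

The next two single points keep the method of the optimisation and change the basis set. One of them gives the step a barrier of 9.9 kcal/mol in electronic energy above the separated molecules at B3LYP-D3(BJ)/6-31G(d)//B3LYP-D3(BJ)/def2-SVP in the gas phase, beside a -33.3 kcal/mol reaction energy in electronic energy between the separate, relaxed molecules of the two sides at B3LYP-D3(BJ)/6-31G(d)//B3LYP-D3(BJ)/def2-SVP in the gas phase. In electronic energy in the gas phase, the change from B3LYP-D3(BJ)/def2-SVP to B3LYP-D3(BJ)/6-31G(d)//B3LYP-D3(BJ)/def2-SVP moves the barrier, counted from the separated molecules, by 0.1 kcal/mol, which counts as about the same. The other basis set brings a barrier of 12.2 kcal/mol in electronic energy above the separated molecules at B3LYP-D3(BJ)/def2-TZVP//B3LYP-D3(BJ)/def2-SVP in the gas phase, beside a -31.3 kcal/mol reaction energy in electronic energy between the separate, relaxed molecules of the two sides at B3LYP-D3(BJ)/def2-TZVP//B3LYP-D3(BJ)/def2-SVP in the gas phase. In electronic energy in the gas phase, the change from B3LYP-D3(BJ)/def2-SVP to B3LYP-D3(BJ)/def2-TZVP//B3LYP-D3(BJ)/def2-SVP raises the barrier, counted from the separated molecules, by 2.2 kcal/mol.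

Two further functionals close the series, and they share one basis set that has not yet appeared. What do they give for the same step? The first of the pair has a barrier of 15.7 kcal/mol in electronic energy above the separated molecules at M06-2X/6-311+G(d,p)//B3LYP-D3(BJ)/def2-SVP in the gas phase, with a -35.4 kcal/mol reaction energy in electronic energy between the separate, relaxed molecules of the two sides at M06-2X/6-311+G(d,p)//B3LYP-D3(BJ)/def2-SVP in the gas phase. In electronic energy in the gas phase, the change from B3LYP-D3(BJ)/def2-SVP to M06-2X/6-311+G(d,p)//B3LYP-D3(BJ)/def2-SVP raises the barrier, counted from the separated molecules, by 5.7 kcal/mol. The second has a barrier of 16.0 kcal/mol in electronic energy above the separated molecules at ωB97X-D/6-311+G(d,p)//B3LYP-D3(BJ)/def2-SVP in the gas phase, with a -35.6 kcal/mol reaction energy in electronic energy between the separate, relaxed molecules of the two sides at ωB97X-D/6-311+G(d,p)//B3LYP-D3(BJ)/def2-SVP in the gas phase. In electronic energy in the gas phase, the change from B3LYP-D3(BJ)/def2-SVP to ωB97X-D/6-311+G(d,p)//B3LYP-D3(BJ)/def2-SVP raises the barrier, counted from the separated molecules, by 6.0 kcal/mol.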